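Bonds to track, by label, in `C[CH:5]([CH3:6])[S@@:4](C)=[N:2]C(=O)c1ccc(F)cc1>>C[CH:5]=[CH2:6].C[S:4][NH:2]C(=O)c1ccc(F)cc1`: H6-N2, H6-C6 and C5-S4. As drawn, from left to right, this step is a syn elimination of a sulfilimine over five centres, the nitrogen taking the beta hydrogen, giving an alkene and a sulfenamide.

The left side is a single molecule, the sulfilimine. Its sulfur, S4, is a stereocentre as drawn, and it bears a methyl group alongside C5 and N2. C5 is the central carbon of an isopropyl group, with one hydrogen and a methyl group of its own besides C6. C6 is the other methyl carbon of that isopropyl group, and H6 is one of its three hydrogens, all three alike in the drawing. N2 carries no hydrogen on this side. Its substituent is a para-fluorobenzoyl group, attached through the carbonyl carbon.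

The right side holds two molecules. One is propene, with C5 and C6 as the two alkene carbons and C6 as the terminal methylene end. The other is the sulfenamide, an amide whose nitrogen N2 is bonded to S4 and to the former H6.

Across the arrow, H6-N2 forms, and it is the one new bond on the product side. H6-C6 breaks, and C5-S4 breaks, which detaches the three-carbon fragment from sulfur. C6-C5 rises to a double bond. The sulfur-nitrogen bond is drawn double on the left and single on the right. S4 is no stereocentre in the sulfenamide as drawn.

For both reaction energies the reactant side's energy is taken off the product side's: a difference between the separate, relaxed molecules of the two sides; the level is B3LYP-D3(BJ)/def2-SVP in the gas phase, for geometries and harmonic frequencies too; throughout this class one molecule becomes two; 298.15 K, every species an ideal gas at 1 atm; the entropy term means minus the temperature times the entropy of the product side less that of the reactant side, so lost entropy shows as a plus. This step has an electronic reaction energy of 1.9 kcal/mol; in free energy it stands at -12.9 kcal/mol: a correction of -14.8 kcal/mol. One molecule ends as two, so vibration has turned into free motion: the entropy term alone comes to -13.1 kcal/mol; zero-point energy and thermal enthalpy make up the other -1.7 kcal/mol of the correction. Class aside, over 8,900 computed steps in which one molecule becomes two, none larger than 27 non-hydrogen atoms, the median of the corrections is -15.2 kcal/mol and four in five fall between -17.1 kcal/mol and -13.4 kcal/mol; where no class is known, the rule by the count of molecules serves: take 15.2 kcal/mol off the electronic reaction energy and keep a margin of 1.9 kcal/mol. That margin comes from the steps counted, most of which lose a small molecule, and does not hold for every class: many steps that split a molecule take off about 18 kcal/mol. In this one class 95 steps are counted: median correction -13.7 kcal/mol, four fifths of them between -15.0 kcal/mol and -13.3 kcal/mol; this step's own correction lies inside that range. For a further step of the class: take 13.7 kcal/mol off its electronic reaction energy to obtain the one in free energy; margin 1.3 kcal/mol, the greatest distance from the median inside that range; at least four in five of the counted steps lie within it; the two margins come from how far the corrections scatter; the error of the level itself is in neither. Here the rule by the count of molecules yields -13.3 kcal/mol and the calculation -12.9 kcal/mol: a gap of 0.4 kcal/mol, inside that rule's margin of 1.9 kcal/mol. With the class known, 1.9 kcal/mol less 13.7 kcal/mol comes to -11.8 kcal/mol, which leaves 1.1 kcal/mol to the computed -12.9 kcal/mol, inside the class's margin of 1.3 kcal/mol; here the rule by the count of molecules comes nearer.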